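Let us start with what stands on the board. We have two ethers, `[CH2:1]=[CH:6][CH2:8][O:4][C:3](=[CH2:9])CC` for the ethyl member and `[CH2:1]=[CH:6][CH2:8][O:4][C:3](=[CH2:9])C1CC1` for the cyclopropyl member. The reacting atoms are common to both: C3 carries O4 and the double bond to C9, O4 is joined to C8, C8 to C6, and C6 carries the double bond to C1. The one change is the group on C3, and C3 is itself a reacting atom. In the step, C9-C1 forms and O4-C8 breaks. C3-O4 and C8-C6 each rise to a double bond, while C9-C3 and C6-C1 each drop to a single bond. C3 ends as a ketone carbon with the group still on it. At the transition state the reacting atoms form a ring of six atoms, a boat, in both members.

What should a group on C3 do? The forecaster reasoned that C3 would carry a partly developed carbonyl at the transition state. It argued that a group able to conjugate with that centre could bring the barrier down somewhat. The forecaster expected the bent ring bonds of cyclopropyl to overlap with a neighbouring pi system much as a small alkene would. Ethyl should help about equally in reactant and transition state. The forecaster reasoned that the ring's conjugation would already help the vinyl ether in the reactant, since C3 would be an alkene carbon there as well. It concluded that the benefit would largely cancel between the two structures. The forecaster expected the two barriers to lie very close, the cyclopropyl one marginally lower and the gap small enough to count as the same.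

What follows is electronic energy at ωB97M-V/def2-TZVP on geometries from B3LYP-D3(BJ)/def2-SVP in the gas phase wherever nothing else is named, with each barrier counted from the reactant at its lowest located minimum. The blind forecast that the two barriers would come out about the same does not hold: the barrier in electronic energy above the reactant at its lowest located minimum at ωB97M-V/def2-TZVP//B3LYP-D3(BJ)/def2-SVP in the gas phase for the cyclopropyl member, 33.7 kcal/mol, is lower than that for the ethyl member, 36.6 kcal/mol. On the size of the gap, the blind forecast of 0.6 kcal/mol for the gap between the two barriers in electronic energy above the reactant at its lowest located minimum at ωB97M-V/def2-TZVP//B3LYP-D3(BJ)/def2-SVP in the gas phase came out 2.3 kcal/mol too small. Written as one difference on the board, the barrier in electronic energy above the reactant at its lowest located minimum at ωB97M-V/def2-TZVP//B3LYP-D3(BJ)/def2-SVP in the gas phase of the ethyl member lies 2.9 kcal/mol above that of the cyclopropyl member.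

Now we turn to each saddle point, and to the bond that forms and the bond that breaks. We are about to talk of how far bonds have come, and the bond orders are of Wiberg's kind, in the IAO basis, at B3LYP-D3(BJ)/def2-SVP. Take the ethyl member: O4-C8 is further along than C9-C1 at the transition state of the ethyl member. Now the other structure: at the transition state of the cyclopropyl member, O4-C8 is further along than C9-C1. For the place of the saddle point along the path, the transition state is central in both members. Laying the two structures side by side, the two members are about the same in the C9-C1 distance, the O4-C8 distance, the mean share of their change in bond order that the two forming and breaking bonds have made and the synchronicity, all at the transition state.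

Both products carry the ketone at C3, and our next question is where the step ends. The reaction energy in electronic energy between the separate, relaxed molecules of the two sides at ωB97M-V/def2-TZVP//B3LYP-D3(BJ)/def2-SVP in the gas phase for the cyclopropyl member, -23.3 kcal/mol, is lower than that for the ethyl member, -20.4 kcal/mol. One last line for the board: the barrier in electronic energy above the reactant at its lowest located minimum at B3LYP-D3(BJ)/def2-SVP in the gas phase for the ethyl member, 31.2 kcal/mol, is higher than that for the cyclopropyl member, 28.3 kcal/mol.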